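Imagine you are the forecaster. You can see the structures, the bonds that change, the level, the medium and what is being asked, and you can see no number from the calculation. Here is the step you are given: `C[C:8](C)(/[CH:5]=[CH:6]/Br)[O:2][C:7]#[N:1]>>C[C:8](C)=[CH:5][C@H:6](Br)[N:1]=[C:7]=[O:2]`.

The step drawn here, read from left to right, is a [3,3]-sigmatropic rearrangement of an allylic cyanate or thiocyanate to an isocyanate or isothiocyanate.

What can you read off the drawing? On the left, O2 is bonded to C8, a carbon that carries two methyl groups. O2 also carries C7, and C7 is joined to N1 by a triple bond, so a cyano group stands on the oxygen. C8 is bonded to C5, and C5 is joined to C6 by a double bond, with a bromine on C6. On the right, N1-C6 forms and O2-C8 breaks, while C5-C6 drops to a single bond, N1-C7 drops to a double bond, and C8-C5 and C7-O2 each rise to a double bond. Count round N1, C7, O2, C8, C5 and C6 and you have the six atoms of the ring at the transition state.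

So what would you expect from this? The forecaster reasoned that the tertiary carbon C8 would tolerate positive character well. O2-C8 should therefore be strongly stretched at the transition state. Bromine should get in the way of the approaching N1 and withdraw a little charge, and that should leave N1-C6 longer and less developed. The forecaster expected the isocyanate and the trisubstituted alkene to supply a large driving force. The forecaster concluded that the transition state would be central overall, with the breaking bond ahead of the forming one.

How high should the climb be? The forecaster argued that a flexible heteroatom loop and a strongly favoured product should make the shift easy. The tertiary centre should also cut the cost of stretching the carbon-oxygen bond further. The forecaster guessed a value for the barrier and a length for each of the two bonds.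

Now turn to the calculation. Is there a true saddle point? Yes: the optimised structure has a single imaginary frequency of 198i cm-1, and the path runs in one stage.

Take the forming bond. The path closes with N1-C6 at 1.41 Å at the product end of the path, and the saddle point has N1-C6 at 2.49 Å at the transition state. The forecast of 2.15 Å for N1-C6 proved 0.34 Å too short.

What about the breaking bond? The path opens with O2-C8 at 1.51 Å at the reactant end of the path, and the saddle point has O2-C8 at 2.19 Å at the transition state. The forecast of 2.10 Å for O2-C8 proved 0.09 Å too short, which counts as a hit.

How far has each bond come? You need a measure for that, and here the bond orders are of Wiberg's kind, in the IAO basis and the charges are IAO charges, at B3LYP-D3(BJ)/def2-SVP. The saddle point carries an N1-C6 bond order of 0.16 at the transition state and an O2-C8 bond order of 0.22. N1-C6 stands at 16% of its change in bond order, and O2-C8 stands at 72% of its change in bond order. The two forming and breaking bonds have made 44% of their change in bond order on average. The blind forecast that the transition state would be central holds: the saddle point is central. Along the path N1-C6 lags behind O2-C8.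

What does the motion over the saddle look like? N1-C6 makes up 46% of the stretching of the two forming and breaking bonds in the imaginary mode, and O2-C8 makes up 54% of the stretching of the two forming and breaking bonds in the imaginary mode.

Now look at the rest of the ring. Around C7, the saddle point has a C7-O2 bond order of 1.54 at the transition state and an N1-C7 bond order of 2.36. Along the chain of C8, C5 and C6, it has a C8-C5 bond order of 1.36 and a C5-C6 bond order of 1.54.

And the charge on the two heteroatoms? For oxygen, the path opens with a charge of -0.31 e on O2 at the reactant end of the path, and the saddle point carries a charge of -0.43 e on O2 at the transition state. For nitrogen, the path opens with a charge of -0.32 e on N1 at the reactant end of the path, and the saddle point carries a charge of -0.43 e on N1 at the transition state.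

That leaves the energies, and for these, unless the sentence names something else, read every energy as electronic energy at ωB97X-D/def2-SVP on geometries from B3LYP-D3(BJ)/def2-SVP in the gas phase and every barrier as measured from the reactant at its lowest located minimum. Across the whole step, the calculation arrives at a reaction energy of -29.8 kcal/mol in electronic energy between the reactant and the product, each at its lowest located minimum at ωB97X-D/def2-SVP//B3LYP-D3(BJ)/def2-SVP in the gas phase. And the climb to the saddle point? The step has a barrier that comes to 19.6 kcal/mol in electronic energy above the reactant at its lowest located minimum at ωB97X-D/def2-SVP//B3LYP-D3(BJ)/def2-SVP in the gas phase. The blind forecast of 21.0 kcal/mol for the barrier in electronic energy above the reactant at its lowest located minimum at ωB97X-D/def2-SVP//B3LYP-D3(BJ)/def2-SVP in the gas phase proved 1.4 kcal/mol too high, which counts as a hit.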